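`COC(=O)CC[N:3](C)C.C#C[CH2:9][Br:1]`

In the amine, N3 carries two methyl groups and a chain of two methylene units that ends in the methyl ester group. In the bromide, C9 is a methylene carbon that bears Br1 on one side and the terminal alkyne on the other. The reaction as drawn is `COC(=O)CC[N:3](C)C.C#C[CH2:9][Br:1]>>C#C[CH2:9][N+:3](C)(C)CCC(=O)OC.[Br-:1]`. The step drawn here, read from left to right, is a Menshutkin reaction (an amine with an alkyl halide). The new bond is N3-C9, and C9-Br1 breaks. N3 then carries a positive formal charge, and Br1 leaves as the bromide anion. How high is the barrier between these two sides, and how many different numbers can be quoted for one and the same saddle point?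

Unless something else is named, an energy here is an electronic energy at ωB97M-V/def2-TZVP on geometries from B3LYP-D3(BJ)/ma-def2-SVP (with p functions on hydrogen) in a conductor-like polarizable continuum model of acetonitrile, and a barrier is counted from the separated molecules; the geometries were optimised in that medium too. Starting from the bare electronic energy, the calculation finds an 11.0 kcal/mol barrier in electronic energy above the separated molecules at ωB97M-V/def2-TZVP//B3LYP-D3(BJ)/ma-def2-SVP (with p functions on hydrogen) in a conductor-like polarizable continuum model of acetonitrile. What happens to this number once the vibrations enter? With zero-point energy included, the step has a 12.1 kcal/mol barrier in electronic energy with zero-point energy above the separated molecules at ωB97M-V/def2-TZVP//B3LYP-D3(BJ)/ma-def2-SVP (with p functions on hydrogen) in a conductor-like polarizable continuum model of acetonitrile. The next kind of energy is enthalpy, and there the step has a 12.2 kcal/mol barrier in enthalpy above the separated molecules at ωB97M-V/def2-TZVP//B3LYP-D3(BJ)/ma-def2-SVP (with p functions on hydrogen) in a conductor-like polarizable continuum model of acetonitrile.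

The free energy of activation is the difference in Gibbs free energy between the transition state and the separated reactants in their standard state at a given temperature. For this step, the free-energy treatment brings a 23.4 kcal/mol barrier in free energy (harmonic, 1 atm) above the separated molecules at ωB97M-V/def2-TZVP//B3LYP-D3(BJ)/ma-def2-SVP (with p functions on hydrogen) in a conductor-like polarizable continuum model of acetonitrile. Counted as a shift, going from electronic energy to free energy (harmonic, 1 atm) at B3LYP-D3(BJ)/ma-def2-SVP (with p functions on hydrogen) in a conductor-like polarizable continuum model of acetonitrile raises the barrier, counted from the separated molecules, by 12.4 kcal/mol. Does the number depend on how the vibrations are handled? A separate treatment of the low modes leads to a 24.8 kcal/mol barrier in free energy (low modes after Grimme, 1 atm) above the separated molecules at ωB97M-V/def2-TZVP//B3LYP-D3(BJ)/ma-def2-SVP (with p functions on hydrogen) in a conductor-like polarizable continuum model of acetonitrile. The standard state is another choice, and changing it brings a 21.5 kcal/mol barrier in free energy (harmonic, 1 M) above the separated molecules at ωB97M-V/def2-TZVP//B3LYP-D3(BJ)/ma-def2-SVP (with p functions on hydrogen) in a conductor-like polarizable continuum model of acetonitrile. With both choices made, the same saddle point carries a 23.0 kcal/mol barrier in free energy (low modes after Grimme, 1 M) above the separated molecules at ωB97M-V/def2-TZVP//B3LYP-D3(BJ)/ma-def2-SVP (with p functions on hydrogen) in a conductor-like polarizable continuum model of acetonitrile.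

What lies at the other end of the path? The step has a reaction energy in electronic energy between the minima at the two ends of the path at ωB97M-V/def2-TZVP//B3LYP-D3(BJ)/ma-def2-SVP (with p functions on hydrogen) in a conductor-like polarizable continuum model of acetonitrile that comes to -26.4 kcal/mol. The path has a reaction energy in electronic energy between the minima at the two ends of the path at B3LYP-D3(BJ)/ma-def2-SVP (with p functions on hydrogen) in a conductor-like polarizable continuum model of acetonitrile that comes to -26.7 kcal/mol.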